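What could the forecaster see? Only the drawn structures, the list of bonds that change, the method and the question. No geometry of the saddle point and no energy. I begin there too.

The reactant is `[H]/N=[CH:5]\[C:6](C)(C)[CH:8]=[CH2:7]`. The product is `[H]/N=[CH:5]\[CH2:7][CH:8]=[C:6](C)C`. I read the labels. C5 is the imine carbon. In the reactant it is bonded to C6, which bears two methyl groups and the vinyl group made of C8 and C7. In the product C5 is bonded to C7. I commit to the bond list. C7-C5 forms. C6-C5 breaks. C6-C8 rises to a double bond. C7-C8 drops to a single bond. The four reacting atoms make a ring of four at the saddle point. The nitrogen is on no changing bond.

Now the forecast. The forecaster reasoned that a shift of a carbon group across three carbons is intrinsically difficult. It pictured C5 over the middle of the three-carbon unit, and it thought both partial bonds would be long and weak. The forecaster pictured the transition state as a pair of radical-like fragments. It reasoned that the fragment on C6, C8 and C7 should be stabilised by the two methyl groups, while the fragment on C5 should be stabilised poorly. The forecaster concluded that the barrier should lie above that of a proper pericyclic rearrangement, but it expected a value below complete homolysis. The forecaster thought the product would be somewhat the more stable side, and it reasoned that this would not pull the transition state toward either side. It therefore expected a central transition state. It expected the two partial bonds to be nearly alike in length, and it guessed that the forming one would be slightly the longer, since C5 should lean toward the atom it leaves.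

Next, the geometry. The calculation gives C7-C5 at 2.18 Å and C6-C5 at 2.18 Å at the transition state. Then the bonding, and one definition comes with it: by bond order is meant the Wiberg bond order in the IAO basis, by charge the IAO charge, at B3LYP-D3(BJ)/def2-SVP on the data set's geometries. The calculation gives C7-C5 with a bond order of 0.33 at the transition state and C6-C5 with a bond order of 0.31. Within the three-carbon unit it gives C6-C8 with a bond order of 1.25 and C7-C8 with a bond order of 1.28. On how far each has come: C7-C5 has made 32% of its change in bond order, and C6-C5 has made 70% of its change in bond order. On the mean of these shares: the two forming and breaking bonds have made 51% of their change in bond order on average.

Now I need energies, and a convention for them: what follows is electronic energy at B3LYP-D3/TZVP in the gas phase wherever nothing else is named, with each barrier counted from the reactant as the data set optimised it on its own. The RGD1 data set reports no path followed from this saddle point at a DFT level; it assigned the saddle point to this reaction with a trained classifier; the energies, at B3LYP-D3/TZVP, are the set's own, and the bond orders and charges are ours, at B3LYP-D3(BJ)/def2-SVP on the set's geometries. For the forward direction the calculation gives a barrier in electronic energy at B3LYP-D3/TZVP in the gas phase (above the reactant as the data set optimised it on its own) that comes to 75.2 kcal/mol. Between the two sides it gives a -4.2 kcal/mol reaction energy in electronic energy at B3LYP-D3/TZVP in the gas phase (between the molecules of the two sides, each as the data set optimised it on its own). For the way back it gives a 79.4 kcal/mol reverse barrier in electronic energy at B3LYP-D3/TZVP in the gas phase (above the product as the data set optimised it on its own).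

Item by item, then. On the forming bond: the blind forecast of 2.30 Å for C7-C5 at the transition state came out 0.12 Å too long, which counts as a hit. On the breaking bond: the forecast of 2.20 Å for C6-C5 came out 0.02 Å too long, which counts as a hit. On the position of the transition state: the blind forecast that the transition state would be central holds: the transition state is central. On the barrier: the blind forecast of 42.0 kcal/mol for the barrier in electronic energy at B3LYP-D3/TZVP in the gas phase (above the reactant as the data set optimised it on its own) came out 33.2 kcal/mol too low.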